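`O=C(C(F)(F)F)[C@:5]1(C(F)(F)F)[CH2:7][C:9](=O)[O:2]1>>O=[C:9]=[CH2:7].O=C(C(F)(F)F)[C:5](C(F)(F)F)=[O:2]`

`O=[C:9]1[CH2:7][C@@:5](c2ccc(F)cc2)(C(F)(F)F)[O:2]1>>O=[C:9]=[CH2:7].Fc1ccc([C:5](C(F)(F)F)=[O:2])cc1`

Taken from left to right as drawn, the one reaction is a [2+2] cycloreversion of a beta-lactone to a ketene and a carbonyl compound and so is the other.

The trifluoroacetyl member and the 4-fluorophenyl member share the same four-membered ring on the left-hand side: O2, C9, C7 and C5 in a row, closed by the bond from C5 back to O2. C9 carries a carbonyl oxygen outside the ring, C7 is a methylene carbon, and C5 carries a trifluoromethyl group and a second group. The right-hand side of each member is two separate molecules: ketene, built on C7 and C9, and a carbonyl compound with C5 as its carbonyl carbon and O2 as its carbonyl oxygen. Looking at the drawing as a synthetic chemist, I check the bonds. Two ring bonds are gone on the right-hand side, C7-C5 and O2-C9. C7-C9 rises to a double bond, and C5-O2 rises to a double bond.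

The one group that is changed is the second group on C5. In the trifluoroacetyl member it is a trifluoroacetyl group, joined through its carbonyl carbon. In the 4-fluorophenyl member it is a 4-fluorophenyl group, joined through a ring carbon, with its fluorine further off, across that six-membered ring from C5. On both sides of each reaction the group sits directly on C5, an atom whose bonds change: on a carbon of the four-membered ring on the left-hand side, on the carbonyl carbon on the right-hand side. The carbonyl compound of the trifluoroacetyl member therefore has two carbonyl groups next to each other. In the 4-fluorophenyl member, the carbonyl group at C5 stands next to the six-membered ring.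

Only the level changes; the reaction energies stay electronic and in the gas phase; the structures of reactants and products were optimised once, at B3LYP-D3(BJ)/def2-SVP, and both levels use them; a reaction energy is, for both members, the difference between the separate, relaxed molecules of the two sides, left-hand side subtracted from right-hand side; a difference of 1.0 kcal/mol or less is too close to call; above that, the lower reaction energy is the more negative or less positive one.

At B3LYP-D3(BJ)/def2-SVP, 37.5 kcal/mol is computed as the reaction energy of the trifluoroacetyl member, 30.0 kcal/mol as that of the 4-fluorophenyl member: the 4-fluorophenyl member is lower in reaction energy by 7.5 kcal/mol.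

The trifluoroacetyl member has a reaction energy of 37.3 kcal/mol at ωB97M-V/def2-TZVP, the 4-fluorophenyl member one of 31.3 kcal/mol; the 4-fluorophenyl member's reaction energy is the lower of the two, by 6.0 kcal/mol.

The difference, the 4-fluorophenyl member's reaction energy less the trifluoroacetyl member's, is itself a reaction energy: that of a formal exchange, the 4-fluorophenyl member's reaction run forwards and the trifluoroacetyl member's run backwards.

On going from B3LYP-D3(BJ)/def2-SVP to ωB97M-V/def2-TZVP the reaction energy of the trifluoroacetyl member shifts by -0.2 kcal/mol, the one of the 4-fluorophenyl member by +1.3 kcal/mol; with its sign, the difference is -7.5 kcal/mol before and -6.0 kcal/mol after the change, 1.5 kcal/mol apart.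

From 138 reactions of this class 170 pairs were formed and counted: by size, reaction energies shift by 1.0 kcal/mol in the median and differences change by 0.8 kcal/mol; eight in ten differences change by no more than 1.4 kcal/mol; 136 pairs can be ranked at B3LYP-D3(BJ)/def2-SVP, and at ωB97M-V/def2-TZVP the ranking is unchanged in 126, reversed in none and lost, as too close, in 10; that count includes this pair.

For one more pair from the class, the difference at ωB97M-V/def2-TZVP can be put equal to the one at B3LYP-D3(BJ)/def2-SVP, a rule that is off by 1.4 kcal/mol or less eight times out of ten; the lower member stays the lower in 126 of 136 pairs that can be ranked; single reaction energies are shifted more, but less than twice as much: 1.0 kcal/mol against 0.8 kcal/mol in the median; the accuracy of either level is not what these counts test.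

This pair: a change of 1.5 kcal/mol in the difference, outside the 1.4 kcal/mol that covers eight pairs in ten; and the 4-fluorophenyl member keeps the lower reaction energy from B3LYP-D3(BJ)/def2-SVP to ωB97M-V/def2-TZVP.

How often such an estimate holds was counted on some computed cases of the class; for further cases it may hold less often.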